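On seeing these structures, the forecaster thought of a formyl group on the move, a concerted shift from one end of a three-carbon unit to the other. Look at what it had in front of it. Labelled, the reactant is `[H]/N=[C:8](/[CH:3]=O)[CH:2]=[CH2:6]` and the product is `N=[C:8]=[CH:2][CH2:6][CH:3]=O`. What do you see? C8 carries the imine nitrogen, the formyl carbon C3 and the vinyl carbon C2, and C2 is doubly bonded to the end carbon C6. In the product, C3 is bonded to C6, and C8 has double bonds to nitrogen and to C2. Four bonds change. C3-C6 forms and C8-C3 breaks. C8-C2 rises to a double bond, and C2-C6 drops to a single bond. At the transition state the reacting atoms form a ring of four atoms.

What should such a step cost? The forecaster judged that a four-centre migration would be geometrically awkward. It reasoned that C3 would have to bridge C8 and C6 through two weak partial bonds. The carbonyl group and the oxygen lone pairs might ease this somewhat, and the imine nitrogen might help a little with the cumulated fragment taking shape. The forecaster concluded that neither would remove the awkwardness. It guessed a figure for the barrier from that balance.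

And what should the transition state look like? The forecaster judged that reactant and product would not differ dramatically in stability. It expected bond making and bond breaking to be roughly symmetric, and it guessed a central transition state. For the lengths at that point it guessed one value for each bond, with the breaking C8-C3 stretched slightly beyond the forming C3-C6.

Now to the calculation, and to the energies. Unless something else is named, an energy here is an electronic energy at ωB97M-V/def2-TZVP on geometries from B3LYP-D3(BJ)/def2-SVP in the gas phase, and a barrier is counted from the minimum at the reactant end of the path. How high is the climb? The computed path has a barrier of 73.5 kcal/mol in electronic energy above the minimum at the reactant end of the path at ωB97M-V/def2-TZVP//B3LYP-D3(BJ)/def2-SVP in the gas phase. The blind forecast of 48.0 kcal/mol for the barrier in electronic energy above the minimum at the reactant end of the path at ωB97M-V/def2-TZVP//B3LYP-D3(BJ)/def2-SVP in the gas phase came out 25.5 kcal/mol too low. Next comes a reaction energy in electronic energy between the minima at the two ends of the path at ωB97M-V/def2-TZVP//B3LYP-D3(BJ)/def2-SVP in the gas phase that comes to 6.4 kcal/mol.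

How does the path run between its two ends? The path runs in one stage, and the saddle point has a single imaginary frequency of 830i cm-1. In that mode, C3-C6 makes up 55% of the stretching of the two forming and breaking bonds in the imaginary mode, and C8-C3 makes up 45% of the stretching of the two forming and breaking bonds in the imaginary mode.

Now you can take the two partial bonds one at a time, by their lengths. The breaking bond starts with a C8-C3 distance of 1.51 Å at the reactant end of the path and then stands at a C8-C3 distance of 2.00 Å at the transition state. The forecast of 2.10 Å for C8-C3 came out 0.10 Å too long, which counts as a hit. Turn to the forming bond, where the optimised saddle point has a C3-C6 distance of 2.05 Å, on the way to a C3-C6 distance of 1.52 Å at the product end of the path. The blind forecast of 2.05 Å for C3-C6 at the transition state came out exactly right, which counts as a hit.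

What about the electrons? By bond order is meant the Wiberg bond order in the IAO basis, by charge the IAO charge, at B3LYP-D3(BJ)/def2-SVP. Start with the charges, and compare each atom at the two points. The end carbon has a charge of -0.24 e on C6 at the reactant end of the path and then a charge of -0.36 e on C6 at the transition state. The migrating carbon has a charge of 0.25 e on C3 at the reactant end of the path and then a charge of 0.24 e on C3 at the transition state. The carbon it leaves has a charge of 0.12 e on C8 at the reactant end of the path and then a charge of 0.13 e on C8 at the transition state.

Bond orders come next. For the two bonds that carry the migration, the saddle point shows a bond order of 0.42 for C3-C6 and a bond order of 0.38 for C8-C3. Inside the carbon framework you find a bond order of 1.27 for C8-C2 and a bond order of 1.26 for C2-C6.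

How far has each bond come? C3-C6 has made 43% of its change in bond order, and C8-C3 has made 62% of its change in bond order. At the transition state, C8-C3 is further along than C3-C6. On average the two forming and breaking bonds stand at 53% of their change in bond order at the transition state. As to the look of the whole structure, the blind forecast that the transition state would be central holds: the saddle point is central.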